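Six reacting atoms make up the ring at the saddle point of this step, and each bond that changes lies in that ring: `N[CH:6]=[O:4].C[CH:5]([OH:9])[CH:7](C)N>>C[CH:5]=[O:9].C[CH:7](N)[CH:6](N)[OH:4]`. The class of this step gathers steps that start from two molecules, drawn from a public data set and recomputed at one level, in each of which, as here, a carbon-carbon bond forms, a hydrogen-oxygen bond forms, a carbon-carbon bond breaks, a hydrogen-oxygen bond breaks, a carbon-oxygen single bond becomes a double bond and a carbon-oxygen double bond becomes a single bond. The sorting looks at the changing bonds and at which of them share an atom, at nothing beyond in the molecules; the members hold up to 10 non-hydrogen atoms. One reactant is formamide, whose carbon C6 bears an amino group and one hydrogen beside its double bond to O4. The other reactant is an amino alcohol with a chain of four carbons. Its carbon C5 bears a methyl group, one hydrogen and the hydroxyl oxygen O9, and O9 bears H9. The neighbouring carbon C7 bears a methyl group, one hydrogen and an amino group. Around the ring at the saddle point, the members run C6, O4, H9, O9, C5 and C7. The chain of the amino alcohol is cut where the bond C7-C5 breaks, and C7 is joined to the formamide carbon as C6-C7 forms. H9-O9 breaks and O4-H9 forms, which places H9 on the former carbonyl oxygen. C5-O9 rises to a double bond, and C6-O4 drops to a single bond. One product is acetaldehyde, with C5 now a carbonyl carbon. The other is a new amino alcohol, in which C6 now bears the hydroxyl oxygen O4, an amino group, one hydrogen and C7. Both barriers count from the separated molecules, at B3LYP-D3(BJ)/def2-SVP, with geometries and harmonic frequencies of that level, as ideal gases at 298.15 K and 1 atm each; in this class two molecules meet at the saddle point. The Gibbs free energy of activation is the electronic barrier plus the changes in zero-point energy and thermal enthalpy, plus the entropy term, which is minus the temperature times the change in entropy. This step's barrier goes from 69.2 kcal/mol in electronic energy to 79.0 kcal/mol in free energy: by +9.8 kcal/mol. Taken alone the entropy term amounts to +11.9 kcal/mol; joining two freely moving molecules into one unit at the saddle point trades translation and rotation for vibration. 109 of this class's steps give a median correction of +10.8 kcal/mol; their middle four fifths span +9.4 kcal/mol to +12.7 kcal/mol; the step told here lies inside that range. Adding 10.8 kcal/mol to the electronic barrier of each of these steps gave the one in free energy to within 1.9 kcal/mol in at least four cases in five: the margin to keep. Applied here the rule yields 80.0 kcal/mol, the calculation 79.0 kcal/mol; that leaves 1.0 kcal/mol, which is inside the margin. This step's electronic barrier is better taken from ωB97M-V/def2-TZVP, which on the same geometries gives 81.6 kcal/mol.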